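`CC(=O)[C:5](C)=[N+:7]=[N-:2].N#CC[N:6]=[CH2:9]`

Notes to self: diazo compound plus imine. Start with what sits where. C5 is the diazo carbon, and it carries a methyl group and an acetyl group. C5 is bonded to N7 and N7 to N2, with the formal plus charge on N7 and the formal minus charge on N2. In the partner, C9 is a methylene end, double-bonded to N6, and N6 carries a cyanomethyl group, which puts the cyano group one carbon away from N6.

The whole thing as drawn, with labels on the reacting atoms: `CC(=O)[C:5](C)=[N+:7]=[N-:2].N#CC[N:6]=[CH2:9]>>CC(=O)[C@@:5]1(C)[N:7]=[N:2][N:6](CC#N)[CH2:9]1`

The step drawn here, read from left to right, is a 1,3-dipolar cycloaddition of a diazo compound to an imine.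

Reading the two sides against each other, two bonds form: C5-C9 and N2-N6. C5-N7 drops to a single bond. C9-N6 drops to a single bond as well. On the right stands a ring of five atoms, made up of C5, N7, N2, N6 and C9, with the methyl and acetyl groups on C5 and the cyanomethyl group on N6. No formal charge remains on the right. Open at this stage: where the transition state lies, how far the forming bonds have changed there, and how high it stands.

Conventions for these notes: unless something else is named, an energy here is an electronic energy at B3LYP-D3(BJ)/def2-SVP in the gas phase, and a barrier is counted from the complex of the two partners. Also, the bond orders are of Wiberg's kind, in the IAO basis and the charges are IAO charges.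

The atoms to watch on the way are C5 with C9 and N2 with N6: 3% into the stretch of the path in which the bonds change, the electronic energy at B3LYP-D3(BJ)/def2-SVP in the gas phase stands at 8.5 kcal/mol above the complex of the two partners; C5-C9 is 2.57 Å long (bond order 0.07), N2-N6 is 2.58 Å long (0.04).

Where does the transition state lie? The transition state comes at 46% of the stretch of the path in which the bonds change. How long are C5-C9 and N2-N6 at that point? 46% into the stretch of the path in which the bonds change, the electronic energy at B3LYP-D3(BJ)/def2-SVP in the gas phase stands at 22.5 kcal/mol above the complex of the two partners; C5-C9 is 2.04 Å long (bond order 0.48), N2-N6 is 2.12 Å long (0.36). How far have the two forming bonds changed there, in bond order? The two forming bonds have made 41% of their change in bond order at the transition state, on average: by that measure (under 40% early, over 60% late) it is central; where it lies on the way, in per cent of the stretch, is another measure. How high does the transition state stand? The calculation finds a 22.5 kcal/mol barrier in electronic energy above the complex of the two partners at B3LYP-D3(BJ)/def2-SVP in the gas phase. Beside that comes a 22.3 kcal/mol barrier in electronic energy above the complex of the two partners at ωB97M-V/def2-TZVP//B3LYP-D3(BJ)/def2-SVP in the gas phase.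

Along the path the bonds change in one stage.

Then C5-C9 and N2-N6 again: 97% into the stretch of the path in which the bonds change, the electronic energy at B3LYP-D3(BJ)/def2-SVP in the gas phase stands at 4.5 kcal/mol below the complex of the two partners; C5-C9 is 1.57 Å long (bond order 0.94), N2-N6 is 1.50 Å long (0.98). At 97% of that stretch the path is not yet at its end: the energy there lies 6.2 kcal/mol above the minimum at the product end of the path. The calculation gives a reaction energy of -10.7 kcal/mol in electronic energy between the minima at the two ends of the path at B3LYP-D3(BJ)/def2-SVP in the gas phase.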